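`C1CC1[N+:1](=[CH2:7])[O-:8].FC(F)(F)[C:5]#[N:2]>>FC(F)(F)[C:5]1=[N:2][CH2:7][N:1](C2CC2)[O:8]1`

`C1CC1[N+:1](=[CH2:7])[O-:8].c1coc([C:5]#[N:2])n1>>c1coc([C:5]2=[N:2][CH2:7][N:1](C3CC3)[O:8]2)n1`

The two reactions shown share their class: either one, taken from left to right as drawn, is a 1,3-dipolar cycloaddition of a nitrone to a cyano group.

Only one group separates the two reactions: the substituent on C5 is a trifluoromethyl group in the trifluoromethyl member and an oxazol-2-yl group in the oxazol-2-yl member. That group stands directly on C5, one of the atoms whose bonds change, on the left-hand side and on the right-hand side alike. In the oxazol-2-yl member the link to C5 is made through the ring carbon between the ring oxygen and the ring nitrogen; in the trifluoromethyl member it is made through the carbon that bears the three fluorines. The left-hand side of each reaction holds two separate molecules: the nitrone, with a cyclopropyl group on N1, a methylene end C7 double-bonded to N1 and O8 on N1, and a molecule with a cyano group, C5 triple-bonded to N2. N1 carries a positive formal charge and O8 a negative one. The right-hand side of each is one neutral molecule with a ring of five atoms: C5, N2, C7, N1 and O8. Two bonds are new there, C7-N2 and O8-C5. C7-N1 drops to a single bond. N2-C5, triple on the left-hand side, is a double bond on the right-hand side. The two formal charges are gone.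

The reaction energies compared come from the single level B3LYP-D3(BJ)/def2-SVP, for the gas phase; either member's reaction energy is a difference between the separate, relaxed molecules of the two sides: right-hand side less left-hand side; the same structures, optimised at B3LYP-D3(BJ)/def2-SVP, are used for both kinds of energy, and the harmonic frequencies come from that level; lower means further towards the negative; at 1.0 kcal/mol or less apart, two reaction energies are too close to call; each free energy is that of ideal gases at 1 atm and 298.15 K; two molecules end as one in both reactions: translation and rotation are given up for vibration, a loss of entropy that the free energy counts and the electronic energy does not.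

The trifluoromethyl member has a reaction energy of -32.7 kcal/mol in electronic energy, the oxazol-2-yl member one of -28.8 kcal/mol: the trifluoromethyl member is lower in reaction energy by 3.9 kcal/mol.

In free energy, -17.2 kcal/mol is computed as the reaction energy of the trifluoromethyl member, -12.6 kcal/mol as that of the oxazol-2-yl member: the trifluoromethyl member is lower in reaction energy by 4.6 kcal/mol.

On paper, the oxazol-2-yl member's reaction forwards and the trifluoromethyl member's backwards add up to an exchange, whose energy is the oxazol-2-yl member's reaction energy less the trifluoromethyl member's.

From electronic energy to free energy, +15.5 kcal/mol is the shift of the trifluoromethyl member's reaction energy and +16.2 kcal/mol that of the oxazol-2-yl member's; that takes the difference from +3.9 kcal/mol to +4.6 kcal/mol: a change of 0.7 kcal/mol.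

The count for this class covers 48 pairs built from 43 reactions: the median sizes are 16.5 kcal/mol for the shift of a reaction energy and 0.4 kcal/mol for the change of a difference; in eight pairs out of ten the change stays at 0.7 kcal/mol or less; a lower member is named in electronic energy in 27 pairs; in free energy that member stays lower in 26, gives way in none, and the call is too close in 1; this pair was itself counted.

Given a further pair from this class, carry the difference in electronic energy over unchanged; eight times out of ten the difference in free energy lies within 0.7 kcal/mol of that; the ranking is kept in 26 of 27 ranked pairs; single reaction energies are shifted at least twice as much, 16.5 kcal/mol against 0.4 kcal/mol in the median; the 0.7 kcal/mol reflects how the differences scatter, not how accurate the harmonic treatment is.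

This pair: a change of 0.7 kcal/mol in the difference, within the 0.7 kcal/mol that covers eight pairs in ten; and the trifluoromethyl member keeps the lower reaction energy from electronic energy to free energy.

How often such an estimate holds was counted on some computed cases of the class; for further cases it may hold less often.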